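Begin with what the forecaster could see, and what not. You stand where it stood: it had the structures, the bonds that change, the level, the medium and the question, and it had no number from the calculation. Here is the step as drawn: `CC[S@+:7]([CH2:4][CH3:5])[CH-:1]c1c(F)c(F)c(F)c(F)c1F>>[CH2:5]=[CH2:4].CC[S:7][CH2:1]c1c(F)c(F)c(F)c(F)c1F`.

As drawn, from left to right, this step is an alpha',beta elimination of a free sulfonium ylide over five centres, the ylide carbon taking the beta hydrogen, giving an alkene and a sulfide.

What can you read off the drawing? C1 bears the formal negative charge and the pentafluorophenyl ring. S7 bears the formal positive charge and two ethyl groups. One of those ethyl groups is the reacting one: C4 is bonded to sulfur, C5 is the methyl end of that group, and H5 is one of the hydrogens on C5. Which bonds must change? H5-C1 forms, H5-C5 breaks and C4-S7 breaks. The reacting ethyl group leaves as ethylene, and the rest is a neutral sulfide.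

So how hard should this be? The forecaster reasoned that the pentafluorophenyl ring would spread out the negative charge on C1. That carbon should then be a weaker base, and the proton transfer should be slower for it. The forecaster also argued that the leaving ethylene fragment would have no extra activation. Positive sulfur would have to take up the electron pair of C4-S7 as that bond breaks. From these two points the forecaster inferred a figure for the barrier.

What about the geometry? The forecaster expected H5-C5 to be stretched at the transition state, and it guessed a length for that bond. It guessed a stretched C4-S7 as well. And the look of the transition state? The forecaster judged the step to be exothermic with a stabilized ylide as its start. It concluded that the transition state should be central.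

Keep those guesses in mind as the numbers arrive, one at a time. Before any energy, you need the convention: energies are given in enthalpy at ωB97M-V/def2-TZVP//B3LYP-D3(BJ)/def2-SVP in the gas phase, unless something else is named, and a barrier is counted from the reactant at its lowest located minimum. Take the two ends of the step first, where the calculation has a -19.6 kcal/mol reaction energy in enthalpy between the separate, relaxed molecules of the two sides at ωB97M-V/def2-TZVP//B3LYP-D3(BJ)/def2-SVP in the gas phase. And how high is the climb between those ends? Computed, the step has a barrier of 20.0 kcal/mol in enthalpy above the reactant at its lowest located minimum at ωB97M-V/def2-TZVP//B3LYP-D3(BJ)/def2-SVP in the gas phase. The blind forecast of 28.0 kcal/mol for the barrier in enthalpy above the reactant at its lowest located minimum at ωB97M-V/def2-TZVP//B3LYP-D3(BJ)/def2-SVP in the gas phase was 8.0 kcal/mol too high. What does the path look like? The path runs in one stage.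

Now take the bond that gives up its hydrogen. The path starts from H5-C5 at 1.10 Å at the reactant end of the path and arrives at H5-C5 at 1.26 Å at the transition state. The forecast of 1.35 Å for H5-C5 was 0.09 Å too long, which counts as a hit.

What of the bond to sulfur? Here the calculation has C4-S7 at 1.88 Å at the reactant end of the path, and then C4-S7 at 2.43 Å at the transition state. The forecast of 2.30 Å for C4-S7 was 0.13 Å too short, which counts as a hit.

And the new partner of the hydrogen? The path has H5-C1 at 1.59 Å, and it ends with H5-C1 at 1.10 Å at the product end of the path. H5-C5 at the transition state, 1.26 Å, is shorter than H5-C1, 1.59 Å.

How does the charge move? Bond orders are Wiberg bond orders in the IAO basis and charges are IAO charges, at B3LYP-D3(BJ)/def2-SVP. Look at each atom beside its own starting value. Sulfur goes from a charge of 0.74 e on S7 at the reactant end of the path to a charge of 0.39 e on S7 at the transition state. The ylide carbon goes from a charge of -0.59 e on C1 at the reactant end of the path to a charge of -0.43 e on C1 at the transition state.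

How far have the bonds come? In the optimised structure of the saddle point you find an H5-C1 bond order of 0.31, an H5-C5 bond order of 0.61 and a C4-S7 bond order of 0.39. Alongside them stands a C5-C4 bond order of 1.33. Now put those values on a scale from one end of the path to the other. H5-C1 stands at 33% of its change in bond order, and H5-C5 stands at 35% of its change in bond order. C4-S7 stands at 53% of its change in bond order. At the transition state, C4-S7 is further along than H5-C5. On average the three forming and breaking bonds stand at 40% of their change in bond order at the transition state. The blind forecast that the transition state would be central holds: the saddle point is central.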